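Question: what does "the barrier" mean for the addition of `N#CC#[N+][O-]` to `O=C1C=CC(=O)C(Cl)=C1`, and how high is it in each way of counting?

Start from the drawn structures. In `N#C[C:4]#[N+:6][O-:9]` the carbon C4 carries a cyano group and is joined to N6, which has a formal positive charge, and N6 is joined to O9, which has a formal negative charge. In `O=C1C=CC(=O)[CH:7]=[C:3]1Cl` the double bond C7-C3 lies in a six-membered ring with a carbonyl group next to each of its ends. C3 bears the chlorine and C7 a hydrogen. In the product `N#C[C:4]1=[N:6][O:9][C@@:3]2(Cl)C(=O)C=CC(=O)[C@@H:7]12` the bond C4-C7 forms and the bond O9-C3 forms, so a five-membered ring is fused onto the six-membered one. The reacting atoms make a ring of five atoms at the transition state.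

The forecaster reasoned that the cyano group pulls electron density out of the first partner. It reasoned that the two carbonyl groups and the chlorine do the same to the second, so that the orbital match would be poorer than with a simple alkene. The climb should therefore exceed what such additions usually need. For the energy of reaction the forecaster argued that trading pi bonds for two sigma bonds should release energy. It thought that lost conjugation with the carbonyl groups, a quaternary chlorine-bearing carbon and the cyano group would trim that release.

A convention comes before any energy: barriers are counted from the separated molecules; unless something else is named they are given in electronic energy, in the gas phase, at ωB97M-V/def2-TZVP//B3LYP-D3(BJ)/def2-SVP. For this saddle point the calculation finds a 13.5 kcal/mol barrier in electronic energy above the separated molecules at ωB97M-V/def2-TZVP//B3LYP-D3(BJ)/def2-SVP in the gas phase. On the height of the climb, the blind forecast of 14.0 kcal/mol for the barrier in electronic energy above the separated molecules at ωB97M-V/def2-TZVP//B3LYP-D3(BJ)/def2-SVP in the gas phase came out 0.5 kcal/mol too high, which counts as a hit. The balance between the two sides is a -41.5 kcal/mol reaction energy in electronic energy between the separate, relaxed molecules of the two sides at ωB97M-V/def2-TZVP//B3LYP-D3(BJ)/def2-SVP in the gas phase. The blind forecast of -32.0 kcal/mol for the reaction energy in electronic energy between the separate, relaxed molecules of the two sides at ωB97M-V/def2-TZVP//B3LYP-D3(BJ)/def2-SVP in the gas phase came out 9.5 kcal/mol too high.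

Now the kind of energy. Going from electronic energy to electronic energy with zero-point energy at B3LYP-D3(BJ)/def2-SVP in the gas phase moves the barrier, counted from the separated molecules, by 0.2 kcal/mol, which counts as about the same. Next, going from electronic energy to enthalpy at B3LYP-D3(BJ)/def2-SVP in the gas phase moves the barrier, counted from the separated molecules, by 0.5 kcal/mol, which counts as about the same. The free energy of activation is the difference in free energy between the saddle point and the chosen starting point, with thermal and entropic terms added to the electronic energy. At that stage going from electronic energy to free energy (harmonic, 1 atm) at B3LYP-D3(BJ)/def2-SVP in the gas phase raises the barrier, counted from the separated molecules, by 11.2 kcal/mol. With the low modes treated separately, the computed value is a 25.3 kcal/mol barrier in free energy (low modes after Grimme, 1 atm) above the separated molecules at ωB97M-V/def2-TZVP//B3LYP-D3(BJ)/def2-SVP in the gas phase. Changing the standard state as well leaves a 23.4 kcal/mol barrier in free energy (low modes after Grimme, 1 M) above the separated molecules at ωB97M-V/def2-TZVP//B3LYP-D3(BJ)/def2-SVP in the gas phase.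

Finally the level of theory: keeping the structures of the saddle point and of the minima on both sides as B3LYP-D3(BJ)/def2-SVP gave them, the barrier in electronic energy above the separated molecules in the gas phase is 9.9 kcal/mol at B3LYP-D3(BJ)/def2-SVP, 12.4 kcal/mol at B3LYP-D3(BJ)/def2-TZVP, 17.4 kcal/mol at M06-2X/def2-TZVP, 12.1 kcal/mol at PBE0-D3(BJ)/def2-TZVP and 13.5 kcal/mol at ωB97M-V/def2-TZVP.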